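Notes to self on the fragmentation of `C#CCC(=C)N(C)C`. What the forecaster could see: the drawn structures, the list of bonds that change, the method and the medium. What it could not see: any number from the calculation.

The structures first. The labelled reaction is `C#[C:7][CH2:3][C:2](=C)[N:5](C)C>>C=[C:2]=[CH2:3].C#[C:7][N:5](C)C`. The reactant carries a dimethylamino group on C2, and C2 is joined through the methylene C3 to the alkyne carbon C7. In the products the nitrogen sits on C7, giving `C#[C:7][N:5](C)C`, and the remaining three carbons are `C=[C:2]=[CH2:3]`. N5-C7 forms. C3-C7 breaks, and N5-C2 breaks too. C3-C2 rises to a double bond. The reacting atoms N5, C2, C3 and C7 make a ring of four at the transition state.

Now the forecast. The forecaster reasoned that a four-centre reorganisation of an open chain should be costly because orbital overlap would be poor in such a ring. It thought the nitrogen lone pair would give some relief compared with an all-carbon case, but it still expected a costly step. The forecaster judged the two products to be less stable than the reactant, so it expected the transition state to lie on the late side. From that it expected C3-C7 to be stretched beyond a single bond yet still interacting. It also expected N5-C7 to be fairly well formed but somewhat longer than a normal single bond between carbon and nitrogen.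

On to the calculation, geometry first. In the reactant minimum the optimised structure has C3-C7 measuring 1.46 Å at the reactant end of the path. At the saddle point I find C3-C7 measuring 2.39 Å at the transition state. For this breaking bond, the forecast of 2.15 Å for C3-C7 is 0.24 Å shorter than the calculated value. The new bond to nitrogen comes next, with N5-C7 measuring 1.44 Å, against N5-C7 measuring 1.34 Å at the product end of the path. The blind forecast of 1.85 Å for N5-C7 at the transition state is 0.41 Å longer than the calculated value. The other bond at nitrogen goes from N5-C2 measuring 1.39 Å at the reactant end of the path to N5-C2 measuring 1.55 Å at the transition state.

For the bookkeeping of how far each bond has come, a convention: bond orders are Wiberg bond orders in the IAO basis and charges are IAO charges, at B3LYP-D3(BJ)/def2-SVP. With that, N5-C7 has covered 79% of the way to its product bond order at the transition state, and C3-C7 has covered 83% of the way to its product bond order. For the bond from nitrogen to the old enamine carbon, N5-C2 has covered 29% of the way to its product bond order. Side by side, the bond order of N5-C2 at the transition state, 0.81, is larger than that of C3-C7, 0.18. The linkage that becomes part of the allene shows a C3-C2 bond order of 1.36 at the transition state. Overall, the three forming and breaking bonds have made 64% of their change in bond order on average. Regarding where the saddle point sits on the path: the blind forecast that the transition state would be late holds: this is a late transition state. About the course of the path, the path runs in two stages through a single transition state, with no minimum between them.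

One charge pair worth keeping: the methylene carbon has -0.26 e on C3 at the reactant end of the path and -0.52 e on C3 at the transition state. Nitrogen goes the other way, from -0.17 e on N5 at the reactant end of the path to 0.06 e on N5 at the transition state.

Energies. Convention for these: barriers are counted from the minimum at the reactant end of the path; unless something else is named they are given in electronic energy, in the gas phase, at ωB97M-V/def2-TZVP//B3LYP-D3(BJ)/def2-SVP. Between the two ends the calculation finds a reaction energy in electronic energy between the minima at the two ends of the path at ωB97M-V/def2-TZVP//B3LYP-D3(BJ)/def2-SVP in the gas phase that comes to 37.3 kcal/mol. Across the three methods, the barrier in electronic energy above the minimum at the reactant end of the path in the gas phase, always with the saddle point and the minima on both sides as optimised at B3LYP-D3(BJ)/def2-SVP, comes to 85.8 kcal/mol at B3LYP-D3(BJ)/def2-SVP, 86.0 kcal/mol at M06-2X/def2-TZVP and 87.0 kcal/mol at ωB97M-V/def2-TZVP. As to the height of the climb, the blind forecast of 52.0 kcal/mol for the barrier in electronic energy above the minimum at the reactant end of the path at ωB97M-V/def2-TZVP//B3LYP-D3(BJ)/def2-SVP in the gas phase lies 35.0 kcal/mol under the calculated value.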